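`CO[C:6]1([O:4]C)[O:1][CH:2]1N`

Groups at the reacting atoms first. C6 is a ring carbon carrying two methoxy groups, and its neighbour C2 carries an amino group and one hydrogen; O1 bridges the two carbons, so the reactant is an epoxide, a three-membered ring of O1, C2 and C6. As drawn, this step is `CO[C:6]1([O:4]C)[O:1][CH:2]1N>>CO[C:6](=[O:1])[CH:2](N)[O:4]C`. The steps of its class are taken from two public data sets and computed anew: those in which the same pattern of bonds between the same elements forms, breaks and changes in order.

One molecule in, one molecule out, with no partner and no formal charge drawn on either side. All three oxygens of the reactant sit on C6: O1, O4 and the oxygen of the second methoxy group. O1 is the one oxygen on C2. The two methoxy groups on C6 are drawn alike, and the labels single out O4 as the oxygen that takes part. The other methoxy group stays on C6 as a spectator, the methyl on O4 stays on O4, and the carbon-carbon bond of the ring is kept.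

Four bonds change. C2-O1 breaks, which opens the epoxide. C6-O4 breaks as well. C2-O4 forms. C6-O1 rises to a double bond. At the saddle point the reacting atoms O1, C2, C6 and O4 form a ring of four atoms.

The product is an open-chain methyl ester: C6 is now a carbonyl carbon, with O1 as its double-bonded oxygen, and C2 bears the amino group, the methoxy group through O4, one hydrogen and the ester carbon.

Gas phase, electronic energies, barriers from the minimum at the reactant end of the path; the geometries come from B3LYP-D3(BJ)/def2-SVP. -0.5 kcal/mol: by so much this step's barrier moves from B3LYP/def2-SVP, 14.0 kcal/mol, to B3LYP-D3(BJ)/def2-SVP, 13.5 kcal/mol. For that change the class's median is -0.7 kcal/mol over 112 steps computed alike; eight of ten lie between -1.5 kcal/mol and -0.1 kcal/mol; this step lies inside that span. The barrier at B3LYP/def2-SVP with the class's median added came within 0.8 kcal/mol of the barrier at B3LYP-D3(BJ)/def2-SVP in eight of ten or more of these steps: allow for as much on a next step of the class. For this step the sum is 13.3 kcal/mol and the barrier at B3LYP-D3(BJ)/def2-SVP 13.5 kcal/mol: 0.2 kcal/mol apart, within the allowance; taken as it is, the barrier at B3LYP/def2-SVP misses that at B3LYP-D3(BJ)/def2-SVP by 0.5 kcal/mol; this step is itself among the 112 steps counted.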